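`O=C(C(F)(F)F)/[C:7](=[CH:5]/[CH:9]=[CH2:2])[CH:6]=[CH2:4]>>O=C(C(F)(F)F)[C:7]1=[CH:6][CH2:4][CH2:2][CH:9]=[CH:5]1`

`CC(=O)c1ccc(/[C:7](=[CH:5]/[CH:9]=[CH2:2])[CH:6]=[CH2:4])cc1>>CC(=O)c1ccc([C:7]2=[CH:6][CH2:4][CH2:2][CH:9]=[CH:5]2)cc1`

Read from left to right, both reactions drawn here are of one class: each is a 6 pi electrocyclic ring closure.

One group is all that changes between these two structures, and it sits on C7. The trifluoroacetyl member carries a ketone carbonyl on C7, and the carbon next to that carbonyl holds three fluorines. The 4-acetylphenyl member carries a benzene ring on C7, joined through one ring carbon, with an acetyl group on the ring carbon opposite.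

The rest is one open chain in both molecules: methylene end C2, then C9, C5, C7, C6 and methylene end C4, with double bonds at C2-C9, C5-C7 and C6-C4. Each starting material is a conjugated triene, and C7 is one of the two middle carbons of its chain.

In both reactions the two chain ends join: C2-C4 forms, and it is the one new bond drawn. C2-C9 drops to a single bond, C5-C7 drops to a single bond and C6-C4 drops to a single bond. C9-C5 rises to a double bond and C7-C6 rises to a double bond. C7 has no share in the new bond: it is joined to C6, and C6 is the neighbour of C4. The changed group therefore stands on a carbon of the reacting chain, one atom away from an end of the forming bond.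

Each product is a cyclohexadiene, a six-membered carbon ring with two double bonds. In it, C9-C5 and C7-C6 are the double bonds, C2 and C4 are adjacent methylene carbons, and the changed group is on C7.

The barriers are given in electronic energy, in the gas phase; the geometries come from B3LYP-D3(BJ)/def2-SVP for both levels; both members' barriers are counted from the reactant at its lowest located minimum; gaps of 1.0 kcal/mol or less are left uncalled.

The trifluoroacetyl member's barrier stands at 22.9 kcal/mol and the 4-acetylphenyl member's at 26.6 kcal/mol at B3LYP-D3(BJ)/def2-SVP: the two lie 3.7 kcal/mol apart, and the trifluoroacetyl member has the lower barrier.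

The barriers at ωB97M-V/def2-TZVP are 25.6 kcal/mol for the trifluoroacetyl member and 29.2 kcal/mol for the 4-acetylphenyl member; the trifluoroacetyl member's is the lower by 3.6 kcal/mol.

Between B3LYP-D3(BJ)/def2-SVP and ωB97M-V/def2-TZVP the two barriers move by +2.7 kcal/mol (the trifluoroacetyl member) and +2.6 kcal/mol (the 4-acetylphenyl member); the gap, the 4-acetylphenyl member's barrier less the trifluoroacetyl member's, goes from +3.7 kcal/mol to +3.6 kcal/mol: a move of 0.1 kcal/mol.

Across 146 counted pairs of 97 reactions in this class, barriers move by 2.4 kcal/mol in the median, gaps by 0.6 kcal/mol, each taken without its sign; in eight of ten pairs the gap moves by 1.2 kcal/mol at most; where the gap is called at B3LYP-D3(BJ)/def2-SVP, in 92 pairs, the order holds at ωB97M-V/def2-TZVP in 54, turns in none and is too close to call in 38; this pair is one of those counted.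

If a further pair of this class is in question, take the gap at B3LYP-D3(BJ)/def2-SVP as the estimate of the gap at ωB97M-V/def2-TZVP, usually to within 1.2 kcal/mol; a single barrier is another matter: its median move, 2.4 kcal/mol, is at least twice the gap's, 0.6 kcal/mol; these numbers leave aside how near either level comes to the truth.

With 0.1 kcal/mol, the move of this pair's gap lies within the allowance of 1.2 kcal/mol; the pair's order holds: the trifluoroacetyl member has the lower barrier at B3LYP-D3(BJ)/def2-SVP and at ωB97M-V/def2-TZVP.

How often such an estimate holds was counted on some computed cases of the class; for further cases it may hold less often.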